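The bonds to be made and broken can be read off the labels in this reaction: `CCC/[C:9]([N:7]=[N+:3]=[N-:5])=[N:4]\C>>CCC[c:9]1[n:7][n:3][n:5][n:4]1C`. The step drawn here, read from left to right, is an azide-tetrazole ring closure.

N4-N5 is the one bond that forms, and no bond breaks outright. With the ring in its Kekulé form, three bonds stay in place and change their order: C9-N7 gains double-bond character, while N4-C9 and N3-N7 go down in bond order; N3-N5 is double on both sides, though its computed bond order goes down. One molecule goes in and one comes out, with the same atoms, so the product is an isomer of the reactant.

Now the reactant, atom by atom. C9 is the hub, with three connections: a propyl chain, a single bond to N7 and a double bond to N4. N7 is the inner end of the azide group, which is connected from N7 to N3 to N5. As drawn, N3 carries a formal plus charge and N5 a formal minus charge. N4 is the imine nitrogen, and it bears a methyl group. Counting along the connections from N4, one passes C9, N7 and N3 and arrives at N5. The new bond N4-N5 joins the two ends of that run of atoms, so a ring closes.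

The product is a tetrazole, a five-membered ring of one carbon and four nitrogens, and it is drawn with no formal charges. Going round the ring, the atoms stand in the order C9, N7, N3, N5, N4, and then back to C9. All of these atoms come from the reactant, and each keeps the neighbours it had there, with N5 now gaining N4 as a new neighbour.

The groups on the reacting atoms stay where they were. C9 holds the propyl chain in both structures, and N4 holds the methyl group in both, so in the product these two groups stand on neighbouring ring atoms. N7, N3 and N5 carry ring bonds alone. The propyl chain reaches C9 through a methylene group, and the methyl group stands directly on N4.

At B3LYP-D3(BJ)/def2-SVP in the gas phase: electronic energies, counted from the minimum at the reactant end of the path; a bond's progress is the share made of its change in Wiberg bond order between the path's two ends. 13.5 kcal/mol is the barrier, -16.7 kcal/mol the reaction energy. The saddle point has N4-N5 at 2.18 Å (bond order 0.33). The forming bond has come 24% of its way at the saddle point; the 382 steps of its class computed alike show a median of 36%, eight of ten between 23% and 39%: this step lies at the lower edge of that span, within a point of its end. Halved at the median of their reaction energies, +0.9 kcal/mol, these steps show a median of 25% at the saddle points of the half with the lower reaction energies and of 38% in the other half: in this class the bonds have come less far at the saddle points of the steps with the lower reaction energies; this step is of the half with the lower reaction energies. Its class beside two others computed alike, in the order of their median reaction energies; each gives that median and the median of how far the bonds have come at the saddle points: 405 steps of the kind a 1,3-dipolar cycloaddition of a sulfine (a thiocarbonyl oxide) to an alkyne: -57.5 kcal/mol, 30%; 657 steps of the kind a 1,3-dipolar cycloaddition of a diazo compound to an alkene: -23.3 kcal/mol, 34%; this step's own class, 382 steps: +0.9 kcal/mol, 36%. Eight of ten or more of the steps of this step's class keep within 13 points of its median; allow for as much on a next step of the class; less far the lower that next step's reaction energy. At the more reliable ωB97M-V/def2-TZVP the median reaction energy for this step's class would be about -5 kcal/mol in place of +0.9 kcal/mol, so over half of the steps counted for it are downhill, not uphill. At ωB97M-V/def2-TZVP the median reaction energy for the 1,3-dipolar cycloaddition of a sulfine to an alkyne would be about -50 kcal/mol in place of -57.5 kcal/mol. At ωB97M-V/def2-TZVP the median reaction energy for the 1,3-dipolar cycloaddition of a diazo compound to an alkene would be about -31 kcal/mol in place of -23.3 kcal/mol.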